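On seeing the structures, the forecaster thought of activation at one ring carbon. The step as drawn is `C(OC(=O)c1[c:1](cc(=O)n(c1)C)[Cl:7])C.[c:8]1([O-:6])ccc(cc1)F>>c1[c:1](c(cn(c1=O)C)C(=O)OCC)[O:6][c:8]1ccc(F)cc1.[Cl-:7]`. The change drawn is an attack by an anion on a halogen-bearing aromatic carbon. The substrate `O=C(OCC)c1cn(C)c(c[c:1]1[Cl:7])=O` carries Cl7 on the ring carbon C1, and the 4-fluorophenoxide `c1cc(cc[c:8]1[O-:6])F` brings O6, bonded to C8 of its own ring. C1-O6 forms and C1-Cl7 breaks, giving the drawn product `c1(=O)n(cc(C(=O)OCC)c(Oc2ccc(F)cc2)c1)C` and chloride `[Cl-]`.

The forecaster reasoned that the neighbouring ester group could take up negative charge through its carbonyl. It reasoned that the ring carbonyl would also accept charge across the ring. The ring nitrogen was thought to work against this somewhat, through donation of its lone pair. It judged that this would leave the ring only moderately activated. The forecaster concluded that no long-lived anionic adduct should form. It expected one transition state, near an adduct-like geometry. There the new carbon-oxygen bond should be clearly partly formed, and the carbon-chlorine bond should be moderately stretched. The forecaster reasoned that chloride would depart easily once C1 had pyramidalized. The forecaster argued that the bare anion in the gas phase should keep the barrier in check. It also expected that ion-dipole attraction would bind the partners, and that losing it and disrupting ring conjugation should cost something.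

Behind both geometries and energies stands OrbMol v2, a neural network potential. Energies are gas-phase electronic energy, measured from the two partners' complex. Wiberg bond orders and charges come from GFN2-xTB.

In the calculation the step carries a 12.4 kcal/mol barrier, and the blind guess of 13.0 kcal/mol for the barrier ended up 0.6 kcal/mol too high. For the step as a whole, the calculation shows a reaction energy of -21.4 kcal/mol from start to end of the path, with the products still together as one complex. The substrate has taken up electron density at the transition state, and the 4-fluorophenoxide has given up electron density at the saddle point. Only one starting conformer and arrangement of the partners was followed.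

Next comes the new bond to oxygen. The product has C1-O6 measuring 1.38 Å at the end of the path, and the saddle point has C1-O6 measuring 1.81 Å in the transition structure. The forecast of 1.85 Å for C1-O6 lay 0.04 Å too long. The two bonds of O6 at the transition state show a bond order of 0.46 for C1-O6 and a bond order of 1.20 for C8-O6.

On the chlorine side, the saddle point has a bond order of 0.92 for C1-Cl7. The reactant has C1-Cl7 of length 1.73 Å in the path's first minimum, against C1-Cl7 measuring 1.78 Å in the transition structure. The guess of 2.05 Å for C1-Cl7 lay 0.27 Å too long. The potential mimics ωB97M-V with def2-TZVPD. To match DFT on similar steps, the energy of the saddle point was lowered by three tenths of a kcal/mol.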